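Look at the two molecules the way the forecaster did, with nothing but the drawings at hand. The forecaster thought at once of a three-atom nitrogen unit closing onto a carbon-carbon double bond. It reasoned that both new bonds would be made in one event. You can check the bookkeeping yourself from the structures: `CC(C)(C)[N:3]=[N+:2]=[N-:6].NC(=O)[CH:7]=[CH2:8]>>CC(C)(C)[N:3]1[N:2]=[N:6][C@H:7](C(N)=O)[CH2:8]1`. For names, partner A is `CC(C)(C)[N:3]=[N+:2]=[N-:6]`, which bears N2, N3 and N6, and partner B is `[CH2:8]=[CH:7]C(N)=O`, which bears C7 and C8. N3 is the nitrogen that carries the tert-butyl group, and N6 is the free end of the chain. C7 carries the amide group, and C8 is the methylene end. Two new bonds close the ring, N3-C8 and N6-C7.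

What did the forecaster make of this pairing? The forecaster judged the electronic match to be imperfect, probably wrongly, as the usual polarities favour this orientation. It mistook the end nitrogen for the more nucleophilic one, which in an azide is the substituted nitrogen, and so reasoned that the nucleophilic end was sent to the carbon it thought the weaker acceptor. The forecaster argued that the methylene carbon should be the easier and the more polarised target. The forecaster concluded that the nitrogen bond to the methylene carbon should be the tighter of the two at the saddle point, and that the other should be longer. Both were expected to remain long bonds there. For the barrier, the forecaster reasoned that the tert-butyl group and the poor polarity match it had inferred from its mistaken premise should push the climb up. As to position, the forecaster pictured a transition state that would be central.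

Now to the optimised saddle point, where the reacting atoms form a ring of five atoms. How long is the bond to the methylene end? The geometry has N3-C8 at 2.05 Å at the transition state. On that distance, the forecast of 2.20 Å for N3-C8 came out 0.15 Å too long, which counts as a hit. And the bond to the amide-bearing carbon? Here you find N6-C7 at 2.22 Å. The forecast of 2.36 Å for N6-C7 came out 0.14 Å too long, which counts as a hit. For scale, the finished ring shows N3-C8 at 1.47 Å at the product end of the path and N6-C7 at 1.49 Å.

How high is the climb? A convention comes in at this point: energies are given in electronic energy at ωB97M-V/def2-TZVP//B3LYP-D3(BJ)/def2-SVP in the gas phase, unless something else is named, and a barrier is counted from the separated molecules. The choice of functional matters for this number, and you can see how: with the saddle point and the minima on both sides kept as optimised at B3LYP-D3(BJ)/def2-SVP, the barrier in electronic energy above the separated molecules in the gas phase comes to 8.1 kcal/mol at B3LYP-D3(BJ)/def2-SVP, 15.1 kcal/mol at B3LYP/6-31G(d), 12.9 kcal/mol at M06-2X/6-311+G(d,p), 10.8 kcal/mol at M06-2X/6-31G(d) and 13.9 kcal/mol at ωB97M-V/def2-TZVP. The value to keep in your notes is a barrier of 13.9 kcal/mol in electronic energy above the separated molecules at ωB97M-V/def2-TZVP//B3LYP-D3(BJ)/def2-SVP in the gas phase. Set against it, the blind forecast of 20.5 kcal/mol for the barrier in electronic energy above the separated molecules at ωB97M-V/def2-TZVP//B3LYP-D3(BJ)/def2-SVP in the gas phase came out 6.6 kcal/mol too high. The product side lies at a -31.9 kcal/mol reaction energy in electronic energy between the separate, relaxed molecules of the two sides at ωB97M-V/def2-TZVP//B3LYP-D3(BJ)/def2-SVP in the gas phase.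

One question is left for you: where along the path does the saddle point sit? Bond orders answer that, and you need to know which ones are meant: charges are IAO charges and bond orders are Wiberg bond orders in the IAO basis, at B3LYP-D3(BJ)/def2-SVP. Taking the bonds one at a time, N3-C8 has made 41% of its change in bond order at the transition state, and N6-C7 has made 33% of its change in bond order. As a single figure, on average the two forming bonds stand at 37% of their change in bond order. The calculation also assigns a synchronicity of 0.89 at the transition state. Regarding the position of the saddle point, the blind forecast that the transition state would be central does not hold: this is an early transition state.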